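`[CH3:1][OH:7].Fc1ccc([C:4](C2CC2)=[O:5])cc1>>[CH2:1]=[O:7].Fc1ccc([C@H:4](C2CC2)[OH:5])cc1`

`[CH3:1][OH:7].c1coc([C:4](C2CC2)=[O:5])c1>>[CH2:1]=[O:7].c1coc([C@H:4](C2CC2)[OH:5])c1`

Each of the two reactions drawn here, read from left to right, is an uncatalysed transfer of two hydrogens from an alcohol to a carbonyl group.

One group differs between the two structures: the 4-fluorophenyl member carries a 4-fluorophenyl group on C4 where the 2-furyl member carries a 2-furyl group. That group stands directly on C4, the carbonyl carbon, an atom that gains a bond. The 4-fluorophenyl group is a six-membered carbon ring with fluorine on the ring carbon opposite the point of attachment. The 2-furyl group is a five-membered ring of four carbons and one oxygen, joined to C4 through a carbon next to that ring oxygen. The rest is shared. C4 also bears a cyclopropyl ring, and O5 is the carbonyl oxygen, which makes each carbonyl partner a ketone. The alcohol in both members is methanol, with H1 on C1 and H7 on O7. Two bonds form: H1-C4 and H7-O5. Two break: H1-C1 and O7-H7. C4-O5 drops to a single bond, and C1-O7 rises to a double bond. The products are formaldehyde, built from C1 and O7, and a secondary alcohol. In that alcohol C4 carries the former H1, the hydroxyl group made of O5 and the former H7, the cyclopropyl ring and the varied group.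

The zero of both barriers is the separated molecules; the numbers compared are electronic energies at B3LYP-D3(BJ)/def2-SVP; each structure is the one optimised in the gas phase, and the solvent model is laid on it by a single point; at 1.0 kcal/mol or less a gap counts as too close to call.

In the gas phase one finds a barrier of 25.7 kcal/mol for the 4-fluorophenyl member and of 26.4 kcal/mol for the 2-furyl member: 0.7 kcal/mol apart, and so too close to call.

In a conductor-like polarizable continuum model of acetonitrile the barrier is 28.3 kcal/mol for the 4-fluorophenyl member and 29.4 kcal/mol for the 2-furyl member: the two lie 1.1 kcal/mol apart, and the 4-fluorophenyl member has the lower barrier.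

The 4-fluorophenyl member's barrier moves by +2.6 kcal/mol from the gas phase to the conductor-like model of acetonitrile, the 2-furyl member's by +3.0 kcal/mol; taken as the 2-furyl member's barrier less the 4-fluorophenyl member's, the gap is +0.7 kcal/mol in the gas phase and +1.1 kcal/mol in the conductor-like model of acetonitrile, a move of 0.4 kcal/mol.

Among 250 counted pairs that 226 reactions of the class form, the same change of medium moves a barrier by 2.4 kcal/mol in the median and a pair's gap by 0.4 kcal/mol, sizes without sign; eight of ten gaps move by 0.9 kcal/mol or less; the order that is called in the gas phase, in 136 pairs, stands in the conductor-like model of acetonitrile in 111, is turned round in none and is too close to call in 25; this pair is one of those counted.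

Turning to a further pair of the class, what the gap is in the gas phase serves as the estimate in the conductor-like model of acetonitrile, and 0.9 kcal/mol is what eight of ten keep within; the barriers themselves move at least twice as far: 2.4 kcal/mol in the median against 0.4 kcal/mol; none of these numbers says how accurate the continuum model is.

This pair's own move of the gap, 0.4 kcal/mol, lies within the 0.9 kcal/mol of eight in ten; and an order that cannot be called in the gas phase is called in the conductor-like model of acetonitrile: the lower barrier is the 4-fluorophenyl member's.

How often such an estimate holds was counted on some computed cases of the class; for further cases it may hold less often.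

B3LYP-D3(BJ)/def2-SVP puts the gas-phase barriers too low: on the same geometries ωB97M-V/def2-TZVP gives 34.5 kcal/mol for the 4-fluorophenyl member and 35.0 kcal/mol for the 2-furyl member.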